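`CCC[C:5]#[N+:4][S-:3].C1COC([C:6]#[N:9])O1`

What happens to the barrier and the transition state when the 1,3-dioxolan-2-yl group on C6 is replaced by a 3-chlorophenyl group?

Let us begin with that one change: the group on C6 is the only difference between the two reactions. With the 1,3-dioxolan-2-yl group, the reaction is drawn as `CCC[C:5]#[N+:4][S-:3].C1COC([C:6]#[N:9])O1>>CCC[c:5]1[n:4][s:3][c:6](C2OCCO2)[n:9]1`. The other member keeps the reactant `CCC[C:5]#[N+:4][S-:3]` and brings `[N:9]#[C:6]c1cccc(Cl)c1` in place of `[N:9]#[C:6]C1OCCO1`. Now read the labels. In both members, C6 and N9 are the two atoms of the cyano group, while C5 and S3 belong to the other reactant. Two bonds form, C5-N9 and S3-C6, and they close the ring. The varied group stands on C6, an atom that gains a bond, and N9 is the neighbour of that atom.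

Two questions are open. How high is the barrier in each member? And what does each new bond look like at the transition state?

Take the energy to begin with. Unless something else is named, an energy here is an electronic energy at ωB97M-V/def2-TZVP on geometries from B3LYP-D3(BJ)/def2-SVP in the gas phase and a barrier is counted from the separated molecules. From the 1,3-dioxolan-2-yl member to the 3-chlorophenyl member the barrier in electronic energy above the separated molecules at ωB97M-V/def2-TZVP//B3LYP-D3(BJ)/def2-SVP in the gas phase goes up by 1.8 kcal/mol, from 4.3 kcal/mol to 6.1 kcal/mol.

Now look at each transition state. The group stands on C6. The bond to ask about is S3-C6. S3-C6 at the transition state of the 1,3-dioxolan-2-yl member, 2.51 Å, is shorter than that bond at the transition state of the 3-chlorophenyl member, 2.62 Å. The next bond to ask about is C5-N9, at the neighbour of C6. C5-N9 at the transition state of the 1,3-dioxolan-2-yl member, 2.18 Å, is longer than that bond at the transition state of the 3-chlorophenyl member, 2.09 Å.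

Distances give one view, and the change in bond order gives another. By bond order is meant the Wiberg bond order in the IAO basis, at B3LYP-D3(BJ)/def2-SVP. The mean share of their change in bond order that the two forming bonds have made at the transition state of the 1,3-dioxolan-2-yl member, 22%, and that at the transition state of the 3-chlorophenyl member, 22%, are about the same, and the transition state is early in both members. How evenly do the two forming bonds change? The synchronicity at the transition state of the 1,3-dioxolan-2-yl member, 0.89, is smaller than that at the transition state of the 3-chlorophenyl member, 1.00. At the transition state of the 3-chlorophenyl member, C5-N9 and S3-C6 are about equally far along.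

Where does each step end? Forming `CCCc1nsc(C2OCCO2)n1` comes with a reaction energy of -58.8 kcal/mol in electronic energy between the separate, relaxed molecules of the two sides at ωB97M-V/def2-TZVP//B3LYP-D3(BJ)/def2-SVP in the gas phase for the 1,3-dioxolan-2-yl member. Forming `CCCc1nsc(-c2cccc(Cl)c2)n1` comes with a reaction energy of -57.8 kcal/mol in electronic energy between the separate, relaxed molecules of the two sides at ωB97M-V/def2-TZVP//B3LYP-D3(BJ)/def2-SVP in the gas phase for the 3-chlorophenyl member.

One question remains. Does the barrier go along with the C5-N9 distance at the transition state?

In this pair the lower barrier in electronic energy above the separated molecules at ωB97M-V/def2-TZVP//B3LYP-D3(BJ)/def2-SVP in the gas phase goes with the longer C5-N9 distance at the transition state.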